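I start with what sits on the reacting atoms. Take the fluoro member, `C[Si](C)(C)[C@H:7]1[C:1](=O)[CH:8]=[C:6]1F>>C[Si](C)(C)/[CH:7]=[C:6](/F)[CH:8]=[C:1]=O`. C7 carries the trimethylsilyl group and one hydrogen. C1 is the carbonyl carbon. C8 carries one hydrogen. C6 carries fluorine, and fluorine is the group that varies. Every reactant is a four-membered ring. I fix that before anything else.

Now the bonds. C1-C7 breaks. C1-C8 rises to a double bond. C6-C7 rises to a double bond. C8-C6 drops to a single bond. So the ring opens to a chain that ends in a ketene, here `C[Si](C)(C)/C=C(/F)C=C=O`. All four members make these same changes.

Where does the variation sit? On C6, the direct neighbour of C7. C6 is no end of the breaking bond. I sort the members by the atom that stands on C6. The fluoro member stands alone, with a halogen there. The acetyl member, `CC(=O)[C:6]1=[CH:8][C:1](=O)[C@@H:7]1[Si](C)(C)C`, puts a carbonyl carbon on C6. The methoxymethyl member, `COCC1=CC(=O)[C@H]1[Si](C)(C)C`, and the ethyl member, `CCC1=CC(=O)[C@H]1[Si](C)(C)C`, both put a methylene there. Beyond that methylene, the first has an oxygen and the second a methyl group. That gives me three groups.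

What would one expect from these structures? The forecaster reasoned that a pi donor on C6 would hold the closed ring together, since donation toward the carbonyl would be possible only while the ring enone stayed intact. It reasoned that fluorine would be such a donor through its lone pairs, and that the fluoro member would have the highest barrier. The forecaster argued that the acetyl group would pull density away from the enone and weaken that hold on the ring. It expected that the acetyl carbonyl would extend conjugation in the opening transition state, and that the acetyl member would have the lowest barrier. The forecaster judged that ethyl would be a mild sigma donor and a middle reference. It reasoned that the oxygen of methoxymethyl would withdraw inductively through the methylene, and that this barrier would sit below that of ethyl.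

I need energies next. Unless something else is named, an energy here is an electronic energy at ωB97M-V/def2-TZVP on geometries from B3LYP-D3(BJ)/def2-SVP in the gas phase, and a barrier is counted from the reactant at its lowest located minimum.

Now the four barriers. The blind forecast that the barriers would rise in the order the acetyl member, the methoxymethyl member, the ethyl member and the fluoro member does not hold: in rising order of the barrier in electronic energy above the reactant at its lowest located minimum at ωB97M-V/def2-TZVP//B3LYP-D3(BJ)/def2-SVP in the gas phase: the fluoro member, 20.7 kcal/mol; the methoxymethyl member, 23.2 kcal/mol; the ethyl member, 24.8 kcal/mol, and the acetyl member, 25.3 kcal/mol, about the same. I note a range of 4.6 kcal/mol between the lowest and the highest value of the barrier in electronic energy above the reactant at its lowest located minimum at ωB97M-V/def2-TZVP//B3LYP-D3(BJ)/def2-SVP in the gas phase in the series. I also note a range of 5.1 kcal/mol between the lowest and the highest value of the barrier in electronic energy above the reactant at its lowest located minimum at B3LYP-D3(BJ)/def2-SVP in the gas phase in the series.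

I turn to the saddle points and settle one convention first. Bond orders are Wiberg bond orders in the IAO basis, at B3LYP-D3(BJ)/def2-SVP. I take the breaking bond in each member. The calculation has C1-C7 at 2.14 Å at the transition state of the fluoro member and C1-C7 at 2.12 Å at the transition state of the acetyl member. The remaining two show C1-C7 at 2.14 Å at the transition state of the methoxymethyl member and C1-C7 at 2.17 Å at the transition state of the ethyl member.

Where does each saddle point sit along the path? The transition state of the fluoro member is central, and the transition state of the acetyl member is central. The transition state of the methoxymethyl member is central. The transition state of the ethyl member is late.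

Now the reaction energies. In rising order of the reaction energy in electronic energy between the separate, relaxed molecules of the two sides at ωB97M-V/def2-TZVP//B3LYP-D3(BJ)/def2-SVP in the gas phase: the fluoro member, -2.6 kcal/mol, and the methoxymethyl member, -2.5 kcal/mol, about the same; the acetyl member, -1.0 kcal/mol; the ethyl member, 2.1 kcal/mol.

Does the reaction energy go along with the barrier here?

Among the four members, in every pair that differs in both, the lower barrier in electronic energy above the reactant at its lowest located minimum at ωB97M-V/def2-TZVP//B3LYP-D3(BJ)/def2-SVP in the gas phase goes with the lower reaction energy between the separate, relaxed molecules of the two sides; in one further pair the barrier differs though the reaction energy does not.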